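Let us put the step on the board and read it from left to right: `CN(C)c1ccc([C:3]#[C:2][CH2:9][O:4][CH:8]=[CH2:1])cc1>>CN(C)c1ccc([C:3]([CH2:1][CH:8]=[O:4])=[C:2]=[CH2:9])cc1`.

The forecaster pictured one cyclic array of six atoms running through C1, C8, O4, C9, C2 and C3. We can check that array on the drawing. In the reactant C1 and C8 are the two carbons of the vinyl group on O4, C9 is the methylene between O4 and the alkyne carbon C2, and C3 is the alkyne carbon that carries the aryl ring with its para dimethylamino group. In the product C3 carries that same aryl ring, C1 is a methylene on C3, C8 is an aldehyde carbon with O4 as its oxygen, and C2 stands between C3 and C9 in an allene. So C1-C3 forms, O4-C9 breaks, C8-O4 and C9-C2 rise to double bonds, C1-C8 drops to a single bond, and C2-C3 drops from a triple to a double bond.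

The step drawn here, read from left to right, is a propargyl Claisen-type [3,3]-sigmatropic rearrangement to an allene.

Now we follow the forecaster, with nothing but these structures in hand. The forecaster reasoned that the alkyne must bend toward the geometry of an allene, and that this bending would push the barrier up. The forecaster argued that the linear alkyne unit would sit awkwardly in a ring of six atoms. It also expected the electron-rich aryl ring on C3 to ease the climb, because that ring should stabilize positive character on the alkyne carbons during the loosening of the carbon-oxygen bond. From these opposing pulls it guessed one figure for the barrier. The forecaster reasoned that the new carbonyl bond would give a good driving force. The forecaster argued that the oxygen lone pair and the aryl group would support a loose structure at the saddle point. From that picture it guessed a length for C1-C3 and a length for O4-C9 at the transition state. The forecaster concluded that the transition state would be central.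

With those guesses on the board, we turn to the calculation. What follows is electronic energy at ωB97X-D/def2-TZVP on geometries from B3LYP-D3(BJ)/def2-SVP in the gas phase, with each barrier counted from the minimum at the reactant end of the path, wherever nothing else is named. For this step the calculation gives a barrier that comes to 33.6 kcal/mol above the minimum at the reactant end of the path, in electronic energy at ωB97X-D/def2-TZVP//B3LYP-D3(BJ)/def2-SVP in the gas phase. The blind forecast of 28.0 kcal/mol for the barrier in electronic energy above the minimum at the reactant end of the path at ωB97X-D/def2-TZVP//B3LYP-D3(BJ)/def2-SVP in the gas phase turned out 5.6 kcal/mol too low. Across the step as drawn we have a reaction energy that comes to -20.2 kcal/mol between the minima at the two ends of the path, in electronic energy at ωB97X-D/def2-TZVP//B3LYP-D3(BJ)/def2-SVP in the gas phase. The saddle point carries a single imaginary frequency of 442i cm-1, and the path has a single stage.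

Now the two bonds on the board, one at a time. The carbon-oxygen bond starts out as O4-C9 measuring 1.43 Å at the reactant end of the path. The optimised structure has O4-C9 measuring 1.93 Å at the transition state. The forecast of 1.98 Å for O4-C9 turned out 0.05 Å too long, which counts as a hit. The new carbon-carbon bond stands at C1-C3 measuring 2.29 Å. The forecast of 2.28 Å for C1-C3 turned out 0.01 Å too short, which counts as a hit. It finishes as C1-C3 measuring 1.52 Å at the product end of the path.

We need one more convention for the next question: by bond order is meant the Wiberg bond order in the IAO basis, by charge the IAO charge, at B3LYP-D3(BJ)/def2-SVP. Around the ring we find C8-O4 with a bond order of 1.40 at the transition state and C9-C2 with a bond order of 1.44. Beside them stand C1-C8 with a bond order of 1.51 and C2-C3 with a bond order of 2.32. The bonds that form and break carry C1-C3 with a bond order of 0.29 and O4-C9 with a bond order of 0.42. C1-C3 has made 29% of its change in bond order, and O4-C9 has made 55% of its change in bond order. On average the two forming and breaking bonds stand at 42% of their change in bond order. O4-C9 is further along than C1-C3 at the transition state. The blind forecast that the transition state would be central holds: the saddle point is central.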